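`Br[C:7]([CH:5]=[CH2:1])=[CH2:9].Clc1ccccc1[CH:8]=[O:3]`

Two bonds have to be made, C1-C8 and C9-O3, in the step `Br[C:7]([CH:5]=[CH2:1])=[CH2:9].Clc1ccccc1[CH:8]=[O:3]>>Clc1ccccc1[C@@H:8]1[CH2:1][CH:5]=[C:7](Br)[CH2:9][O:3]1`. On the left, `[CH2:1]=[CH:5][C:7](=[CH2:9])Br` is a chain of four carbons, C1, C5, C7 and C9, with the bromine on C7 and a methylene group at each end, C1 and C9. Its partner `[O:3]=[CH:8]c1ccccc1Cl` offers the carbonyl group C8-O3, with C8 attached to the benzene ring that carries the chlorine. C1-C8 joins one methylene end to the carbonyl carbon, and C9-O3 joins the other methylene end to the carbonyl oxygen. The remaining drawn changes follow from the valences. C1-C5 drops to a single bond, C7-C9 drops to a single bond, and C8-O3 drops to a single bond, whereas C5-C7 rises to a double bond. The product `Clc1ccccc1[C@@H:8]1[CH2:1][CH:5]=[C:7](Br)[CH2:9][O:3]1` therefore holds a ring of six atoms, with the bromine still on C7 and C8 as a stereocentre.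

As drawn, from left to right, this step is a hetero-Diels-Alder reaction of a diene with a heterodienophile.

The saddle point and the minima on both sides were optimised at B3LYP-D3(BJ)/def2-SVP, and each other level is a single point on those structures. At the saddle point the reacting atoms form a ring of six atoms, and the shape is exo. How high is the barrier at each level? What does each change of level do to it?

What follows is electronic energy at B3LYP-D3(BJ)/def2-SVP in the gas phase, with each barrier counted from the separated molecules, wherever nothing else is named. Consider the change to the first of the single-point levels. In electronic energy in the gas phase, the change from B3LYP-D3(BJ)/def2-SVP to B3LYP/6-31G(d)//B3LYP-D3(BJ)/def2-SVP raises the barrier, counted from the separated molecules, by 7.7 kcal/mol. The second single-point level has a shift of its own: in electronic energy in the gas phase, the change from B3LYP-D3(BJ)/def2-SVP to ωB97X-D/def2-SVP//B3LYP-D3(BJ)/def2-SVP raises the barrier, counted from the separated molecules, by 3.9 kcal/mol. What, then, are the barriers themselves? Level after level on the same structures (the saddle point and the minima on both sides, from B3LYP-D3(BJ)/def2-SVP), the barrier in electronic energy above the separated molecules in the gas phase reads 20.6 kcal/mol at B3LYP-D3(BJ)/def2-SVP, 28.3 kcal/mol at B3LYP/6-31G(d) and 24.5 kcal/mol at ωB97X-D/def2-SVP.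

Now the reaction energy, which compares the two sides of the step. For the conversion of the two reactants into the ring, the calculation finds a -26.0 kcal/mol reaction energy at B3LYP-D3(BJ)/def2-SVP in the gas phase, in electronic energy, between the separate, relaxed molecules of the two sides. Next in the same order of levels comes a -19.1 kcal/mol reaction energy at B3LYP/6-31G(d)//B3LYP-D3(BJ)/def2-SVP in the gas phase, in electronic energy, between the separate, relaxed molecules of the two sides. The final entry is a -32.1 kcal/mol reaction energy at ωB97X-D/def2-SVP//B3LYP-D3(BJ)/def2-SVP in the gas phase, in electronic energy, between the separate, relaxed molecules of the two sides.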